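`CC[C:8](C)=[N+:5]=[N-:1].N#CC[C:4]#[CH:7]`

C8 carries a methyl group and an ethyl group and is bound to N5, the middle nitrogen of the diazo unit, which ends in N1. C7 is the terminal alkyne carbon with its hydrogen, and C4, its triple-bond partner, carries the cyanomethyl group. With labels, the step is drawn as `CC[C:8](C)=[N+:5]=[N-:1].N#CC[C:4]#[CH:7]>>CC[C@:8]1(C)[N:5]=[N:1][C:4](CC#N)=[CH:7]1`.

As drawn, from left to right, this step is a 1,3-dipolar cycloaddition of a diazo compound to an alkyne.

Which bonds change? C8-C7 forms and N1-C4 forms, so a ring of five atoms closes. C8-N5 drops to a single bond, and C4-C7 drops from a triple to a double bond.

What might the structures alone say about the height of the barrier? The forecaster reasoned that the two alkyl groups on C8 would make the dipole a better donor. It reasoned that they would also encumber the carbon that must bond, and that this cost would largely cancel the electronic gain. The forecaster thought the cyanomethyl group would activate the triple bond only weakly. The forecaster judged a terminal alkyne a somewhat less reactive partner than a conjugated alkene.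

And the energy of the whole step? The forecaster reasoned that two new bonds would be made at the cost of one alkyne pi bond and the pi character of the diazo group. It expected the nitrogen unit to relax from a charge-separated linear arrangement into a neutral azo double bond. The forecaster thought the substituted carbon C8 would give back part of the energy released.

The setting, unless another is named: electronic energy, ωB97M-V/def2-TZVP//B3LYP-D3(BJ)/def2-SVP, the gas phase, with a barrier measured from the separated molecules.

How high is the saddle point? The calculation finds an 8.7 kcal/mol barrier above the separated molecules, in electronic energy at ωB97M-V/def2-TZVP//B3LYP-D3(BJ)/def2-SVP in the gas phase. The blind forecast of 14.5 kcal/mol for the barrier in electronic energy above the separated molecules at ωB97M-V/def2-TZVP//B3LYP-D3(BJ)/def2-SVP in the gas phase came out 5.8 kcal/mol too high.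

What happens as the energy gains further terms? Zero-point energy is the vibrational energy that a molecule keeps even in its lowest vibrational state. With that term the saddle point stands at a 9.7 kcal/mol barrier above the separated molecules, in electronic energy with zero-point energy at ωB97M-V/def2-TZVP//B3LYP-D3(BJ)/def2-SVP in the gas phase. At B3LYP-D3(BJ)/def2-SVP in the gas phase, electronic energy with zero-point energy in place of electronic energy moves the barrier, counted from the separated molecules, by 1.0 kcal/mol: the two values count as about the same. Enthalpy comes next, with a 9.2 kcal/mol barrier above the separated molecules, in enthalpy at ωB97M-V/def2-TZVP//B3LYP-D3(BJ)/def2-SVP in the gas phase. At B3LYP-D3(BJ)/def2-SVP in the gas phase, enthalpy in place of electronic energy moves the barrier, counted from the separated molecules, by 0.5 kcal/mol: the two values count as about the same.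

Free energy is the next kind, and it gives a 22.4 kcal/mol barrier above the separated molecules, in free energy (harmonic, 1 atm) at ωB97M-V/def2-TZVP//B3LYP-D3(BJ)/def2-SVP in the gas phase. At B3LYP-D3(BJ)/def2-SVP in the gas phase, free energy (harmonic, 1 atm) in place of electronic energy raises the barrier, counted from the separated molecules, by 13.7 kcal/mol. The treatment of the low modes gives a 22.9 kcal/mol barrier above the separated molecules, in free energy (low modes after Grimme, 1 atm) at ωB97M-V/def2-TZVP//B3LYP-D3(BJ)/def2-SVP in the gas phase. A molar standard state gives a 20.5 kcal/mol barrier above the separated molecules, in free energy (harmonic, 1 M) at ωB97M-V/def2-TZVP//B3LYP-D3(BJ)/def2-SVP in the gas phase, and with both changes the calculation has a 21.0 kcal/mol barrier above the separated molecules, in free energy (low modes after Grimme, 1 M) at ωB97M-V/def2-TZVP//B3LYP-D3(BJ)/def2-SVP in the gas phase.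

Where does the count start? The two partners can also meet in a complex, and from that minimum the calculation has a 13.2 kcal/mol barrier above the complex of the two partners, in electronic energy at ωB97M-V/def2-TZVP//B3LYP-D3(BJ)/def2-SVP in the gas phase. Free energy from the same start comes to a 17.1 kcal/mol barrier above the complex of the two partners, in free energy (harmonic, 1 atm) at ωB97M-V/def2-TZVP//B3LYP-D3(BJ)/def2-SVP in the gas phase.

Where does the step lead? The path ends with a -59.8 kcal/mol reaction energy between the minima at the two ends of the path, in electronic energy at ωB97M-V/def2-TZVP//B3LYP-D3(BJ)/def2-SVP in the gas phase. The calculation also has a -64.3 kcal/mol reaction energy between the separate, relaxed molecules of the two sides, in electronic energy at ωB97M-V/def2-TZVP//B3LYP-D3(BJ)/def2-SVP in the gas phase. The geometry method has a -54.8 kcal/mol reaction energy between the minima at the two ends of the path, in electronic energy at B3LYP-D3(BJ)/def2-SVP in the gas phase. The blind forecast of -50.0 kcal/mol for the reaction energy in electronic energy between the separate, relaxed molecules of the two sides at ωB97M-V/def2-TZVP//B3LYP-D3(BJ)/def2-SVP in the gas phase came out 14.3 kcal/mol too high.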